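In `COC(=O)[C@@:3]12[C@H](Br)[C@@H](C)[C@@H:7]([CH:1]=[CH:5]1)[O:4][C:9]2=O>>COC(=O)[C:3]1=[CH:5][CH:1]=[CH:7][C@H](C)[C@H]1Br.O=[C:9]=[O:4]` the bridgehead C3 carries a methyl ester group, and the carbon next to it in the saturated bridge carries a bromine atom. The carbon beyond that one carries a methyl group and is bonded to the second bridgehead, C7, which bears one hydrogen and the ring oxygen O4. As drawn, from left to right, this step is a retro-Diels-Alder loss of carbon dioxide from the bicyclic adduct of a 2-pyrone and an alkene. Three bridges join C3 and C7 in the reactant: the alkene of C1 and C5, the two saturated carbons, and the lactone link of carbonyl carbon C9 and O4. Any two of these bridges, with the bridgeheads, make up a six-membered ring. Two bonds break, C3-C9 and C7-O4, and both tie the lactone link to the bridgeheads. That link becomes the carbon dioxide molecule, in which O4-C9 rises to a double bond beside the carbonyl bond of C9. In the remaining ring, C3-C5 rises to a double bond, C1-C7 rises to a double bond, and C5-C1 drops to a single bond. The product `COC(=O)[C:3]1=[CH:5][CH:1]=[CH:7][C@H](C)[C@H]1Br` is a six-membered carbocycle with two double bonds; C3 now bears the ester group on a double bond, and C7 keeps its hydrogen but has lost the oxygen. Both barriers count from the reactant at its lowest located minimum, at B3LYP-D3(BJ)/def2-SVP in the gas phase, with geometries and harmonic frequencies of that level; in this class one molecule passes through the saddle point. The energy that vibrations keep at absolute zero, the zero-point energy, differs between starting point and saddle point: that difference is added to the electronic barrier. This step's barrier is 29.5 kcal/mol in electronic energy and 27.1 kcal/mol with zero-point energy: a correction of -2.4 kcal/mol. -2.6 kcal/mol is the median correction over 413 of the class's steps, and -2.7 kcal/mol to -2.4 kcal/mol holds four in five of them; the step told here lies at the upper end of that range. A margin of 0.2 kcal/mol around the electronic barrier less 2.6 kcal/mol took in at least four in five of these steps: keep it for a further step. What the median correction gives here, 26.9 kcal/mol, misses the computed 27.1 kcal/mol by 0.2 kcal/mol: inside the margin.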